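A: How high is the barrier for this step?

B: Begin with the drawing. `[RhH2+:3]<-1<-2(<-[OH:6]C)(<-[P:5](c3ccccc3)(CCC[P:7]2(c2ccccc2)c2ccccc2)c2ccccc2)<-[CH2:8]=[CH:4]1[C@@H]1[O:1]C(=N[C@H]1CO)CCc1ccccc1>>[RhH+:3]<-1(<-[OH:6]C)([C@@H:4]([C@@H]2[O:1]C(=N[C@H]2CO)CCc2ccccc2)[CH3:8])<-[P:7](c2ccccc2)(CCC[P:5]1(c1ccccc1)c1ccccc1)c1ccccc1`

A: What kind of step is it?

B: The step is a hydride shift from a cationic rhodium dihydride to the end carbon of a bound alkene.

A: What sits on the metal?

B: At the start Rh3 bears bis(diphenylphosphino)propane and methanol. Another hydride sits on Rh3 beside H3, phenyl rings sit on P5 and P7, and H6 is the methanol hydrogen on oxygen. C4 and C8 form the alkene, and C4 carries the ring holding O1, with a hydroxymethyl group and a phenylethyl chain on that ring. Arrows mark ligand atoms that lend electrons to the metal, and arrows from neighbouring carbons stand for one side-on hold. OrbMol v2 (a neural network potential) gave both geometries and energies. The whole is a singly charged cation, treated without a counterion. One arrangement of the ligands was computed. The alkene starts lined up with the bond from Rh3 to H3, so no turn is in the barrier.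

A: What did the forecast say?

B: The forecaster saw a note on the starting form, the drawing and the kind of step, and no number. It read the metal as a cationic, electron-poor centre and thought H3 had only to slide onto C8 through a tight arrangement, with little reorganisation, which pointed to a low barrier. It took H3 to be quite hydridic, all the more if it lay opposite a strongly donating phosphorus, and that eased the transfer further. It then weighed the crowding between the ring bearing O1 and the phenyl rings, along with some positive character on C4 that the electron-withdrawing O1 did not help, and judged that these raised the barrier only slightly. It reckoned that a strong carbon-hydrogen bond and a metal-carbon bond outweighed the side-on alkene bond and the metal-hydrogen bond that were lost. It kept the gain moderate, as the product was formally unsaturated and won back only part of the loss through methanol, a possible agostic contact or nearby ring heteroatoms. It placed the saddle early to middling, with H3 still strongly attached to the metal.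

A: And the calculation?

B: OrbMol v2 was fitted to ωB97M-V/def2-TZVPD; a small network taught at that level on like steps corrected the electronic energies. Zero-point energy is not part of the electronic energies, while a hydrogen moves in this step. Counting starts at the first minimum, with gas-phase electronic energy. The step passes through a saddle point 2.5 kcal/mol above the start. A single initial conformer underlies the barrier. For the barrier the guess came to 5.0 kcal/mol, 2.5 kcal/mol too high.

A: Where does the step end?

B: The step ends 3.4 kcal/mol below its start. For the end minus the start the guess stood at -9.0 kcal/mol, 5.6 kcal/mol too low. One barrier of the step, forward or back, lies near the method's error.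

A: What happens to the bonds?

B: C8-H3 forms, and Rh3-H3 and Rh3-C8 pass into an agostic contact. At the saddle point Rh3-H3 stands at 1.62 Å; it is 1.57 Å before the step and 1.87 Å after the step. For Rh3-H3 in the transition structure the forecast came to 1.70 Å, 0.08 Å too long. At the transition state Rh3-C8 comes to 2.25 Å; it is 2.28 Å before the step and 2.33 Å after the step. At the transition state C4-C8 measures 1.42 Å; it is 1.38 Å before the step and 1.49 Å after the step. After the step C8-H3 measures 1.18 Å. No length is given for C8-H3 in the transition state, where the method is less certain. The drawing omits it, but at the end H3 and C8 are still held by Rh3, an agostic contact.

A: What about the other atoms around the metal?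

B: Rh3-C4 is 2.16 Å in the transition structure and 2.07 Å after the step. Rh3-P5 is 2.38 Å before the step, 2.34 Å in the transition structure and 2.24 Å after the step. Rh3-P7 is 2.28 Å before the step, 2.31 Å in the transition state and 2.37 Å after the step. The angle C4-Rh3-H3 runs from about 100° through about 85° in the transition structure to 69°. The contact H6···O1 is 1.8 Å at all three points. Just this step of the cycle was computed.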